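What has to change in this step, and how far does its barrier move between two kinds of calculation?

The bonds to be made and broken are named by the atom labels of the reaction as drawn: `[CH3:9][OH:1].COC[C:6](C)=[O:8]>>[CH2:9]=[O:1].COC[C@H:6](C)[OH:8]`. As drawn, from left to right, this step is an uncatalysed transfer of two hydrogens from an alcohol to a carbonyl group.

The two bonds that form are H9-C6 and H1-O8, and the two that break are H9-C9 and O1-H1. In the same step, C9-O1 rises to a double bond and C6-O8 drops to a single bond.

Now take the two molecules on the left. The alcohol is methanol: its carbon, C9, bears three hydrogens, H9 among them, and a single bond to O1, and O1 holds H1. The carbonyl partner is methoxyacetone. Its carbonyl carbon, C6, bears a methyl group and a methoxymethyl group and is double-bonded to O8. Neither C6 nor O8 holds a hydrogen as drawn. Neither the methylene nor the ether oxygen of the methoxymethyl group has a bond among those that change.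

The two hydrogens travel on separate routes. H9 leaves carbon C9 for carbon C6, and H1 leaves oxygen O1 for oxygen O8.

On the right, C6 now bears the former H9, the methyl group, the methoxymethyl group and O8, which holds the former H1 as a hydroxyl group. The ketone has become a secondary alcohol, drawn with one defined configuration at C6. C9 now bears two hydrogens and a double bond to O1, and that molecule is formaldehyde.

Geometries from B3LYP-D3(BJ)/def2-SVP; on them electronic energies in the gas phase, barriers from the separated molecules. 22.2 kcal/mol at B3LYP-D3(BJ)/def2-SVP, 31.4 kcal/mol at ωB97M-V/def2-TZVP: this step's barrier moves by +9.2 kcal/mol between the two. Its class, 123 steps computed alike, has a median of +9.2 kcal/mol for that change, with eight of ten from +8.6 kcal/mol to +10.0 kcal/mol: this step lies inside that span. What to allow for on a next step of this class computed alike: 0.8 kcal/mol around the barrier at B3LYP-D3(BJ)/def2-SVP with the class's median added, as in eight of ten or more of these steps. On this step itself 22.2 kcal/mol with the median added gives 31.4 kcal/mol, 0.0 kcal/mol from the 31.4 kcal/mol at ωB97M-V/def2-TZVP: within that allowance; without the median added the miss is 9.2 kcal/mol; this step is itself among the 123 steps counted.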